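`C[C:9](=[O:4])/[CH:8]=[C:5](/c1ccccc1Cl)[CH3:3]>>C/[C:9]([OH:4])=[CH:8]/[C:5](c1ccccc1Cl)=[CH2:3]`

`CO/[C:5]([CH3:3])=[CH:8]/[C:9](C)=[O:4]>>CO[C:5](=[CH2:3])/[CH:8]=[C:9](/C)[OH:4]`

Taken from left to right as drawn, each of the two reactions is a [1,5] sigmatropic shift of hydrogen from a methyl group, cis to the carbonyl group, to the oxygen of an enone or enal, giving a dienol.

One group separates the two reactions: C5 bears a 2-chlorophenyl group in the 2-chlorophenyl member and a methoxy group in the methoxy member. The left-hand side of each reaction is an enone in which C3 is a methyl carbon carrying H3 and O4 is the carbonyl oxygen on C9. The right-hand side of each is a dienol in which C3 is a methylene end and O4 is a hydroxyl oxygen carrying the former H3. The H3-O4 bond is new on the right-hand side, and the H3-C3 bond is gone. C3-C5 and C8-C9 each rise to a double bond, while C5-C8 and C9-O4 each drop to a single bond. The changed group stands on C5 on both sides, so it sits directly on an atom whose bonds change. The methoxy group is attached through its oxygen, the 2-chlorophenyl group through a ring carbon whose neighbour bears the chlorine. C3, which holds H3 on the left-hand side, is next to C5, and O4, which holds the former H3 on the right-hand side, is further off, three bonds from C5.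

Gas phase and electronic energy are common to the four reaction energies; structures are not part of the comparison: reactants and products are those optimised at B3LYP-D3(BJ)/def2-SVP for both levels; two reaction energies within 1.0 kcal/mol of each other are too close to call; otherwise the more negative one is named as the lower; right-hand side less left-hand side, taken between the reactant and the product, each at its lowest located minimum: that is either member's reaction energy.

At B3LYP/def2-SVP the 2-chlorophenyl member shows a reaction energy of 9.9 kcal/mol, the methoxy member one of 9.5 kcal/mol; with a difference of 0.4 kcal/mol no lower member is named.

The 2-chlorophenyl member has a reaction energy of 8.1 kcal/mol at B3LYP-D3(BJ)/def2-SVP, the methoxy member one of 9.4 kcal/mol: a difference of 1.3 kcal/mol, and the 2-chlorophenyl member lies lower.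

The difference, the methoxy member's reaction energy less the 2-chlorophenyl member's, is itself a reaction energy: that of a formal exchange, the methoxy member's reaction run forwards and the 2-chlorophenyl member's run backwards.

From B3LYP/def2-SVP to B3LYP-D3(BJ)/def2-SVP, -1.8 kcal/mol is the shift of the 2-chlorophenyl member's reaction energy and -0.1 kcal/mol that of the methoxy member's; the difference between the two changes by 1.7 kcal/mol, from -0.4 kcal/mol to +1.3 kcal/mol.

For 75 counted pairs from 67 reactions of the class, signs aside, the median is 0.4 kcal/mol for a reaction energy's shift and 0.4 kcal/mol for a difference's change, and 1.0 kcal/mol bounds the change in eight pairs out of ten; for the 49 pairs that can be ranked at B3LYP/def2-SVP, the ranking at B3LYP-D3(BJ)/def2-SVP is the same in 34, reversed in none and too close to call in 15; the pairs counted for the class include this pair.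

For one more pair from the class, estimate the difference at B3LYP-D3(BJ)/def2-SVP by the one at B3LYP/def2-SVP; eight times out of ten the two lie within 1.0 kcal/mol; the lower member stays the lower in 34 of 49 pairs that can be ranked; in this class one reaction energy alone shifts no more than a difference changes: 0.4 kcal/mol against 0.4 kcal/mol in the median; agreement between the two settings is counted; the accuracy of either level is a separate matter.

Held against that rule, this pair's difference changes by 1.7 kcal/mol, outside the rule's 1.0 kcal/mol; and a ranking is possible at B3LYP-D3(BJ)/def2-SVP (the 2-chlorophenyl member lower) but not at B3LYP/def2-SVP.

How often such an estimate holds was counted on some computed cases of the class; for further cases it may hold less often.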